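The pentafluoroethyl member is `C[S@:9](=[O:7])[CH2:4][CH2:3]C(F)(F)C(F)(F)F>>C[S:9][OH:7].FC(F)(F)C(F)(F)[CH:3]=[CH2:4]`, and the 2-methoxyphenyl member is `COc1ccccc1[CH2:3][CH2:4][S@@:9](C)=[O:7]>>COc1ccccc1[CH:3]=[CH2:4].C[S:9][OH:7]`.

Read from left to right, both reactions drawn here are of one class: each is a sulfoxide syn elimination.

The single change between the two structures is the group on C3: a pentafluoroethyl group in the pentafluoroethyl member, a 2-methoxyphenyl group in the 2-methoxyphenyl member. The pentafluoroethyl group is attached through a carbon bearing two fluorines and a trifluoromethyl group. The 2-methoxyphenyl group is attached through a carbon of a benzene ring, and the methoxy group stands on the neighbouring ring carbon. The remainder of each reactant is the same chain. S9 is the sulfur of a methyl sulfoxide, bearing a methyl group and O7, and it is joined to the methylene carbon C4. C4 is bonded to C3, which carries H3. In both reactions H3-O7 forms, H3-C3 breaks and C4-S9 breaks, while C3-C4 rises to a double bond and S9-O7 drops to a single bond. The varied group therefore stands directly on a reacting atom: C3 belongs to both H3-C3 and C3-C4, and C4 is its neighbour. Each reaction gives two products. One is common to both, with S9 bearing the methyl group and O7, and O7 bearing the former H3. The other is an alkene with a methylene end at C4 and the varied group on C3.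

Gaps of 1.0 kcal/mol or less are left uncalled; electronic energy and the level B3LYP-D3(BJ)/def2-SVP hold for every barrier here; each structure is the one optimised in the gas phase, and the solvent model is laid on it by a single point; the zero of both barriers is the reactant at its lowest located minimum.

The barriers in the gas phase are 21.8 kcal/mol for the pentafluoroethyl member and 25.2 kcal/mol for the 2-methoxyphenyl member; the pentafluoroethyl member's is the lower by 3.4 kcal/mol.

In a conductor-like polarizable continuum model of toluene one finds a barrier of 23.0 kcal/mol for the pentafluoroethyl member and of 26.1 kcal/mol for the 2-methoxyphenyl member; between the two lies a gap of 3.1 kcal/mol, the pentafluoroethyl member being the lower.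

The change from the gas phase to the conductor-like model of toluene moves the pentafluoroethyl member's barrier by +1.2 kcal/mol and the 2-methoxyphenyl member's by +0.9 kcal/mol: the gap (the 2-methoxyphenyl member's barrier less the pentafluoroethyl member's) goes from +3.4 kcal/mol to +3.1 kcal/mol and so moves by 0.3 kcal/mol.

Taking the counted pairs of the class together, 74 pairs of 69 reactions, the sizes of the moves have these medians: 1.0 kcal/mol for a barrier, 0.3 kcal/mol for a gap; for eight of ten gaps the move is 0.8 kcal/mol or less; where the gap is called in the gas phase, in 59 pairs, the order holds in the conductor-like model of toluene in 54, turns in none and is too close to call in 5; the count holds this pair too.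

Should a further pair of this class come up, the gap in the conductor-like model of toluene is estimated as the gap in the gas phase, plus or minus 0.8 kcal/mol in eight cases of ten; a single barrier is another matter: its median move, 1.0 kcal/mol, is at least twice the gap's, 0.3 kcal/mol; the 0.8 kcal/mol comes from the spread of the gaps' moves and holds nothing of the error of the continuum model.

Here the gap moves by 0.3 kcal/mol and so lies within the 0.8 kcal/mol that eight of ten keep; the pentafluoroethyl member has the lower barrier in the gas phase and in the conductor-like model of toluene alike: the order holds.

How often such an estimate holds was counted on some computed cases of the class; for further cases it may hold less often.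

With the geometries unchanged, a better level, ωB97M-V/def2-TZVP, gives gas-phase barriers of 32.7 kcal/mol for the pentafluoroethyl member and 36.6 kcal/mol for the 2-methoxyphenyl member.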